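`C1CC1/[CH:9]=[S+:8]/[O-:6].C[C:7]#[C:4]Br`

The first thought on seeing the structures would be of a chain C9, S8, O6 with two sharply different ends. The reaction as drawn is `C1CC1/[CH:9]=[S+:8]/[O-:6].C[C:7]#[C:4]Br>>C[C:7]1=[C:4](Br)[O:6][S:8][C@H:9]1C1CC1`. As drawn, from left to right, this step is a 1,3-dipolar cycloaddition of a sulfine (a thiocarbonyl oxide) to an alkyne. Partner A is `[O-:6]/[S+:8]=[CH:9]/C1CC1`, which bears O6, S8 and C9, and partner B is `C[C:7]#[C:4]Br`, which bears C4 and C7.

In partner A, S8 stands between C9 and O6, with a formal positive charge on S8 and a formal negative charge on O6, and C9 carries a hydrogen and the cyclopropyl group. In partner B, the triple bond C7-C4 has the methyl group on C7 and the bromine on C4. Two bonds form, C9-C7 and O6-C4, so the product is a five-membered ring of O6, S8, C9, C7 and C4. In that ring C7-C4 drops to a double bond and C9-S8 drops to a single bond, while the methyl group stays on C7 and the bromine stays on C4, next to O6.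

The forecaster reasoned that the bent bonds of the cyclopropyl group would donate electron density into the adjacent pi system, and that C9 would be the softer, more nucleophilic end, though it was probably mistaken about the nucleophilic end, which in a sulfine is usually the oxygen. It reasoned that C9 would be well matched to C7 because attack there should leave the developing electron deficiency on C4, where the bromine could stabilize it through its lone pairs, but this was a mistake, since attack by a nucleophile on C7 would build up negative charge on C4. The oxygen end was thought to be hard, and its bond to C4 was expected to trail because the bromine would already shield that carbon. The forecaster concluded that the C9-C7 contact would be well advanced and that the O6-C4 contact would be much longer and barely engaged. The forecaster judged the sulfine a modest dipole and the alkyne not strongly activated. It reasoned that the alkyne would have to bend its substituents out of line and that these points should fix the barrier above the complex. The forecaster pictured one bond well on its way and the other still long, and it expected a central saddle point with the alkyne only partly bent.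

The calculation locates a saddle point with a single imaginary frequency of 410i cm-1, and the path has a single stage. The optimised structure has C9-C7 measuring 2.32 Å at the transition state, and the closed ring has C9-C7 measuring 1.52 Å at the product end of the path. The blind forecast of 2.20 Å for C9-C7 at the transition state is 0.12 Å shorter than the calculated value and counts as a hit. The carbon-oxygen contact appears with O6-C4 measuring 2.13 Å, and the ring closure leaves O6-C4 measuring 1.35 Å at the product end of the path. The blind forecast of 2.50 Å for O6-C4 at the transition state is 0.37 Å longer than the calculated value.

Charges are IAO charges and bond orders are Wiberg bond orders in the IAO basis, at B3LYP-D3(BJ)/def2-SVP. How far have the bonds come at the saddle point? The two new contacts show C9-C7 with a bond order of 0.29 at the transition state and O6-C4 with a bond order of 0.28. Inside the partners, the same geometry has C7-C4 with a bond order of 2.42, C9-S8 with a bond order of 1.34 and O6-S8 with a bond order of 1.15. On the scale of the whole path, C9-C7 stands at 29% of its change in bond order, and O6-C4 stands at 25% of its change in bond order. The two forming bonds have made 27% of their change in bond order on average, and at the transition state, C9-C7 and O6-C4 are about equally far along. The guess that O6-C4 would be much longer than C9-C7 and trail far behind it does not hold. For the motion across the saddle point, C9-C7 makes up 49% of the stretching of the two forming bonds in the imaginary mode, and O6-C4 makes up 51% of the stretching of the two forming bonds in the imaginary mode. The blind forecast that the transition state would be central does not hold: this is an early transition state.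

Partner A shows a charge of -0.36 e on C9 at the reactant end of the path and a charge of -0.27 e on C9 at the transition state. Its oxygen end shows a charge of -0.79 e on O6 at the reactant end of the path and a charge of -0.70 e on O6 at the transition state.

Now the energies, where energies are given in electronic energy at ωB97M-V/def2-TZVP//B3LYP-D3(BJ)/def2-SVP in the gas phase, unless something else is named, and a barrier is counted from the complex of the two partners. The electronic distortion energy of partner B at B3LYP-D3(BJ)/def2-SVP in the gas phase, 13.0 kcal/mol, is larger than that of partner A, 11.2 kcal/mol. The two distorted partners then meet with an electronic interaction energy of -9.8 kcal/mol between the two distorted partners at the transition state at B3LYP-D3(BJ)/def2-SVP in the gas phase. Between the two ends of the step stands a -51.6 kcal/mol reaction energy in electronic energy between the minima at the two ends of the path at ωB97M-V/def2-TZVP//B3LYP-D3(BJ)/def2-SVP in the gas phase. As for the height of the climb, the barrier in electronic energy above the complex of the two partners in the gas phase, always with the saddle point and the minima on both sides as optimised at B3LYP-D3(BJ)/def2-SVP, comes to 20.0 kcal/mol at B3LYP-D3(BJ)/def2-SVP, 19.1 kcal/mol at B3LYP-D3(BJ)/6-31G(d), 21.9 kcal/mol at M06-2X/6-31G(d), 19.7 kcal/mol at PBE0-D3(BJ)/def2-SVP and 27.3 kcal/mol at ωB97M-V/def2-TZVP. The blind forecast of 20.0 kcal/mol for the barrier in electronic energy above the complex of the two partners at ωB97M-V/def2-TZVP//B3LYP-D3(BJ)/def2-SVP in the gas phase lies 7.3 kcal/mol under the calculated value.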